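`N[C-:7]1[N:4](N)[CH2:5][N:1]=[NH+:3]1`

I start with the ring in which the bonds change: C7, N4, C5, N1 and N3. In the reactant `N[C-:7]1[N:4](N)[CH2:5][N:1]=[NH+:3]1` these atoms are joined in a closed loop. C7 carries the formal negative charge and an amino group. N3 carries the formal positive charge and a hydrogen. N4 carries the other amino group. C5 is a methylene carbon between N4 and N1.

Now the product, `N/[C:7](=[N:4]\N)[NH:3][N:1]=[CH2:5]`. It is an open chain. One bond is gone. C5-N4 breaks. That frees C5 as a methylene end, and C5-N1 rises to a double bond. On the other side, C7-N4 rises to a double bond. N1-N3 drops to a single bond. The formal charges on C7 and N3 vanish in the drawing. N3 keeps its hydrogen. No atom moves from one partner to another; the ring simply opens at one place.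

At the saddle point the reacting atoms form a ring of five atoms. The saddle point and the minima on both sides were optimised at B3LYP-D3(BJ)/def2-SVP. All other levels are single points on those geometries.

What do I want to know? How high is the climb to open this ring? How much does the number move when the level changes?

I need a convention for the energies: what follows is electronic energy at B3LYP-D3(BJ)/def2-SVP in the gas phase wherever nothing else is named, with each barrier counted from the minimum at the reactant end of the path. For the ring opening, I find a 6.9 kcal/mol barrier in electronic energy above the minimum at the reactant end of the path at B3LYP-D3(BJ)/def2-SVP in the gas phase. The energy change across the step comes out as a -27.7 kcal/mol reaction energy in electronic energy between the minima at the two ends of the path at B3LYP-D3(BJ)/def2-SVP in the gas phase.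

Next I take the dispersion term away. That leaves a 6.6 kcal/mol barrier in electronic energy above the minimum at the reactant end of the path at B3LYP/def2-SVP//B3LYP-D3(BJ)/def2-SVP in the gas phase. The step as a whole then has a -28.3 kcal/mol reaction energy in electronic energy between the minima at the two ends of the path at B3LYP/def2-SVP//B3LYP-D3(BJ)/def2-SVP in the gas phase. As for the term itself, at B3LYP-D3(BJ)/def2-SVP, in electronic energy, the D3(BJ) dispersion term moves the barrier, counted from the minimum at the reactant end of the path, by 0.3 kcal/mol, which counts as about the same.

Then the third level. Here the computed values are a 7.5 kcal/mol barrier in electronic energy above the minimum at the reactant end of the path at ωB97M-V/def2-TZVP//B3LYP-D3(BJ)/def2-SVP in the gas phase and a -26.2 kcal/mol reaction energy in electronic energy between the minima at the two ends of the path at ωB97M-V/def2-TZVP//B3LYP-D3(BJ)/def2-SVP in the gas phase. For the shift in the climb, set against B3LYP-D3(BJ)/def2-SVP, ωB97M-V/def2-TZVP//B3LYP-D3(BJ)/def2-SVP moves the barrier, counted from the minimum at the reactant end of the path, by 0.6 kcal/mol, which counts as about the same, both in electronic energy in the gas phase.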